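At the reactant end of the path, before any bond has started to change, there are two separate molecules, and the step is drawn as `CC[C:7]#[N+:5][O-:4].O=C/[CH:1]=[CH:9]/c1ccco1>>CC[C:7]1=[N:5][O:4][C@H:9](c2ccco2)[C@H:1]1C=O`.

As drawn, from left to right, this step is a 1,3-dipolar cycloaddition of a nitrile oxide to an alkene.

What is the first molecule? It is the nitrile oxide `CC[C:7]#[N+:5][O-:4]`. Its reacting chain runs through three atoms: C7, N5 and O4. C7 is joined to N5 by a triple bond, N5 carries a formal positive charge, and O4 carries a formal negative charge. C7 also bears an ethyl group, attached through its methylene end. That group has no bond on the list of changes.

What is the second molecule? It is `O=C/[CH:1]=[CH:9]/c1ccco1`, an alkene and an aldehyde in one. The reacting pair is C1 and C9, joined by a double bond. C1 bears the aldehyde group and one hydrogen. C9 bears a furan ring and one hydrogen, and the ring is attached through its carbon next to the furan oxygen. The aldehyde carbon and this furan carbon are the atoms directly beside the reacting pair.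

Which new bonds join the two molecules? Two bonds form. C7-C1 is a new bond, from the ethyl-bearing carbon to the aldehyde-bearing carbon. O4-C9 is a new bond, from the oxygen of the chain to the furan-bearing carbon. Each end of the three-atom chain therefore finds one carbon of the alkene.

What becomes of the bonds already there? C7-N5 drops to a double bond. C1-C9 drops to a single bond. The formal charges on N5 and O4 are gone from the drawn product, and no atom leaves either molecule.

What does the product carry? It is `CC[C:7]1=[N:5][O:4][C@H:9](c2ccco2)[C@H:1]1C=O`, whose ring runs through C7, N5, O4, C9 and C1. The ethyl group stays on C7, the aldehyde group on C1 and the furan ring on C9. C1 and C9 each keep their hydrogen and are drawn with a defined configuration. The aldehyde group and the furan ring are drawn unchanged at both ends of the step.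

Where the path crosses its saddle point, the reacting atoms form a ring of five atoms, and the calculation describes the aldehyde's carbonyl group as s-trans to the reacting C1-C9 double bond.

Counted from the complex of the two partners, the energies are electronic, at B3LYP-D3(BJ)/def2-SVP in the gas phase; how far a bond has come is measured by the share made of its change in Wiberg bond order from end to end of the path. The step has a barrier of 15.0 kcal/mol and a reaction energy of -21.0 kcal/mol. The saddle point in numbers: C7-C1 2.12 Å (bond order 0.33) and O4-C9 2.30 Å (bond order 0.23). At the saddle point the two forming bonds have come 30% of their way on the mean; its class, 1,461 steps computed alike, has a median of 26%, with eight of ten from 21% to 31%: this step lies at the upper edge of that span, within a point of its end. Cut in two at their median reaction energy, -34.6 kcal/mol, these steps part so: the more downhill half has its saddle points at a median of 24%, the other half at 29%: in this class the bonds have come less far at the saddle points of the more downhill steps; this step is of the less downhill half. Beside two other classes computed alike, from the most downhill on, each with its median reaction energy and the median of how far the bonds have come at its saddle points: this step's class, 1,461 steps: -34.6 kcal/mol, 26%; a hetero-Diels-Alder reaction of a heterodiene with an alkene, 165 steps: -29.0 kcal/mol, 35%; a loss of dinitrogen from a 2,5-disubstituted tetrazole to a nitrile imine, 74 steps: +20.4 kcal/mol, 68%. Within 5 points of the median of this step's class: there lie eight of ten or more of its steps, and so much a next step of the class has to allow for; less far the more downhill that next step is. B3LYP-D3(BJ)/def2-SVP puts this step's reaction energy too high: on the same geometries ωB97M-V/def2-TZVP gives -32.3 kcal/mol. At ωB97M-V/def2-TZVP the median reaction energy for this step's class would be about -45 kcal/mol in place of -34.6 kcal/mol.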